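How high is the barrier of this step? You will reach the answer by reading the structures in order, and you begin with the drawing: `CN1CCC[C@H]1COc1cncc([C:1](C)=[O:5])c1.[MnH:3]<-1<-2(<-[C-]#[O+])(<-[C-]#[O+])<-[P:7](C)(C)CC[NH:8]1CC[P:6]2(C)C>>CN1CCC[C@H]1COc1cncc([C@H:1](C)[O-:5])c1.[Mn+:3]<-1<-2(<-[C-]#[O+])(<-[NH:8](CC[P:7]2(C)C)CC[P:6]1(C)C)<-[C-]#[O+]`. Take the organic partner first. You find a pyridine ring with an acetyl group, in which C1 carries a methyl group and O5. The same ring also bears an ether arm that ends in a methylpyrrolidine ring. Behind structures and energies stands OrbMol v2, which is a neural network potential. Now take the metal partner. What sits on the metal? At the start Mn3 bears two carbon monoxide ligands and an amine pincer with two dimethylphosphino arms. You also find H3 bonded to Mn3, and H8 bonded to N8, the pincer nitrogen. Which atoms move? By the drawing, C1-H3 forms while Mn3-H3 breaks. The step is a hydride transfer from manganese to a carbonyl carbon, which gives an ion pair. In the end form, C1 is a stereocentre bearing the methyl group, the pyridine ring, the former H3 and O5, while O5 is an alkoxide oxygen and Mn3 a cation.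

The drawing leaves some things open, and you may ask about each. Do the partners begin apart? The two drawn molecules form a single complex at the start. What holds the end form together? The step ends at an ion pair, in which O5 is held by H8 on N8. Does H3 part from the metal completely? It is not drawn, but at the end H3 is still held by Mn3 as well. Which spin state applies? All three points were computed with paired spins, as a singlet.

Now the shape. What can you say of the geometry before the step and after the step? No bond lengths are given for the start and the end, as too few were checked. What does the saddle point offer, then? Look at the moving hydrogen first. At the saddle point C1-H3 measures 1.67 Å, and Mn3-H3 is 1.72 Å at the saddle. Then turn to the atoms around it. At the saddle point O5-C1 comes to 1.25 Å, and N8-H8 measures 1.03 Å at the transition state. At the saddle point O5···H8 stands at 1.74 Å. Next come the bonds from the pincer to the metal. Mn3-N8 comes to 2.14 Å at the saddle, and Mn3-P6 measures 2.26 Å at the saddle. At the saddle point Mn3-P7 comes to 2.25 Å.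

OrbMol v2 was fitted to ωB97M-V/def2-TZVPD, and a small network taught at this level on similar steps corrected its electronic energies. Now you arrive at the energies you came for. The scale is gas-phase electronic energy, from the starting form. The answer to the opening question is an 8.5 kcal/mol barrier. The barrier counts from one arrangement and conformer of the partners, and a lower one is not ruled out. The second minimum sits 2.5 kcal/mol above the first. The end form faces a return barrier of 6.0 kcal/mol. Electronic energies contain no zero-point energy, while a hydrogen moves in this step.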